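Student: What has to happen in `C[CH2:6][CH:8](C=O)[CH2:3][CH3:9]` for it to give `C/C=C/C=O`, `C=C` and `[H][H]`, and how high is the climb?

Let us begin with the groups around the reacting atoms. C8 carries the aldehyde group and two ethyl arms. In one arm C6 is bonded to C8, to a methyl group and to H6. In the other arm C3 is bonded to C8 and to C9, and C9 is the methyl carbon that holds H9. Read around, the atoms H6, C6, C8, C3, C9 and H9 make a chain whose two tips are hydrogens. Between reactant and products C6-H6 breaks, C8-C3 breaks and C9-H9 breaks, while H6-H9 forms. C6-C8 rises to a double bond next to the aldehyde group, and C3-C9 rises to a double bond in the small alkene.

What would one expect from the drawing alone? The forecaster reasoned that giving up a carbon-carbon bond and two bonds to hydrogen in one event should be costly. It expected the two hydrogens to have to come close while their bonds to carbon were still largely intact. The forecaster thought that the aldehyde group on C8 and the methyl group on C6 would help the growing double bond, so that the barrier should lie somewhat below that of a bare alkane. For the geometry, the forecaster pictured C8-C3 as clearly stretched, and it expected H6-H9 to be noticeably longer than in the final molecule. The forecaster judged that C8-C3 would have given up the greater part of its bond order while H6-H9 would have won only a part, so that C8-C3 should be further along.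

The energies at B97-D3/def2-mSVP are enthalpies in the gas phase, each side as the set optimised it, the molecules of a side together as one complex: the energies and the saddle point come from the data set of Grambow, Pattanaik and Green, which checked that the motion of the imaginary mode fits the bonds that change and reports no path followed down from the saddle point. Ours, at B3LYP-D3(BJ)/def2-SVP on the set's geometries, are the bond orders (Wiberg, IAO basis), the IAO charges and any energy named at that level.

At the saddle point the reacting atoms form a ring of six, and the optimised structure has lengths of 0.86 Å for H6-H9 and 1.53 Å for C6-H6 and 2.54 Å for C8-C3 and 1.55 Å for C9-H9 at the transition state. For the new bond between the hydrogens, the forecast of 1.00 Å for H6-H9 is 0.14 Å longer than the calculated value and counts as a hit. The carbon-carbon distance is another matter: the forecast of 2.10 Å for C8-C3 is 0.44 Å shorter than the calculated value. How far has each bond come? In bond order, C8-C3 stands at 76% of its change in bond order, and H6-H9 stands at 58% of its change in bond order. The blind forecast that C8-C3 would be further along than H6-H9 at the transition state has the numbers leaning in its favour: they put C8-C3 ahead, though not by enough on every measure for a firm call. On the two bonds to hydrogen: C9-H9 and C6-H6 are about equally far along at the transition state. As for where the saddle point stands between the two sides, the transition state is late.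

Now the energies. The calculation finds a barrier above the reactant that comes to 68.6 kcal/mol. Regarding that height, the blind forecast of 70.0 kcal/mol for the barrier lies 1.4 kcal/mol over the calculated value and counts as a hit. The two sides differ by a 41.9 kcal/mol reaction energy. The way back has a reverse barrier of 26.7 kcal/mol above the products' complex.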